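Start with what the forecaster could see, and what it could not. It saw the reactant `N[C@@H](COO)C(=O)O` and the product `N[C@H](CC(=O)O)OO`, the list of bonds that change, and the method to be used. It saw no energy, no length, no frequency. You are in the same position for the next few minutes, so look at the drawing with me.

Here is the labelled reaction: `N[C@H:3]([C:2](=O)O)[CH2:1][O:8]O>>N[C@@H:3]([O:8]O)[CH2:1][C:2](=O)O`. C3 carries the amino group and the carboxyl carbon C2. Its neighbour C1 is a methylene carbon that carries O8, the inner oxygen of the hydroperoxy group. What has to happen? C3-C2 breaks and C1-C2 forms, which moves the carboxyl group across. C1-O8 breaks and C3-O8 forms, which moves the hydroperoxy group the other way. The two substituents swap places on two adjacent carbons, and the reacting atoms C1, C2, C3 and O8 make a ring of four atoms at the transition state.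

How did the forecaster get from this drawing to its guesses? The forecaster reasoned that both migrating groups would have to be partly bonded to both carbons at once. It thought that orbital overlap in such a four-centre arrangement would be poor, and that the old bonds would be given up before the new ones could pay back. The forecaster judged that the substituents would help somewhat. The amino group, it reasoned, could feed electron density toward C3 as the carboxyl carbon leaves. The forecaster thought that the carboxyl carbon and the lone pairs on O8 should be able to bridge the two carbons. Even with this help it expected a very costly step. The forecaster assumed that the energy change from reactant to product would be small, so it expected the transition state to sit midway. For a midway geometry it pictured C3-C2 stretched but still in contact, and it guessed that C3-O8 would be the somewhat shorter of the two distances.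

Now to the calculation, geometry first. Where does the carbon-carbon bond begin? The optimised reactant has C3-C2 at 1.55 Å at the reactant end of the path, and the saddle point has C3-C2 at 2.18 Å at the transition state. On that distance, the forecast of 2.05 Å for C3-C2 was 0.13 Å too short, which counts as a hit. What about the oxygen that has to arrive at C3? In the product you find C3-O8 at 1.42 Å at the product end of the path, while the saddle point shows C3-O8 at 2.45 Å at the transition state. The forecast of 1.95 Å for C3-O8 was 0.50 Å too short. The other two sides of the ring complete the geometry: the computed structure has C1-C2 at 1.96 Å and C1-O8 at 2.06 Å. This structure is a true saddle point with a single imaginary frequency of 831i cm-1.

Which atoms move in that mode? C1-C2 makes up 47% of the stretching of the four forming and breaking bonds in the imaginary mode, and C1-O8 makes up 41% of the stretching of the four forming and breaking bonds in the imaginary mode.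

How far has each bond come? One word on definitions: the charges are IAO charges and the bond orders are of Wiberg's kind, in the IAO basis, at B3LYP-D3(BJ)/def2-SVP. For the two bonds being given up, C3-C2 has made 75% of its change in bond order at the transition state, and C1-O8 has made 73% of its change in bond order. For the two being made, C1-C2 has made 43% of its change in bond order, and C3-O8 has made 11% of its change in bond order. Averaging over the ring, the four forming and breaking bonds have made 51% of their change in bond order on average. As to where the saddle point sits on the path, the blind forecast that the transition state would be central holds: this is a central transition state.

You may also ask where the electrons go while O8 is between its two carbons. The oxygen starts with a charge of -0.22 e on O8 at the reactant end of the path and reaches a charge of -0.49 e on O8 at the transition state. C3 starts with a charge of -0.08 e on C3 at the reactant end of the path and shows a charge of 0.08 e on C3 at the transition state.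

That leaves the energies, and you need the convention for them: unless something else is named, an energy here is an electronic energy at ωB97M-V/def2-TZVP on geometries from B3LYP-D3(BJ)/def2-SVP in the gas phase, and a barrier is counted from the minimum at the reactant end of the path. From end to end, the swap comes with a -6.4 kcal/mol reaction energy in electronic energy between the minima at the two ends of the path at ωB97M-V/def2-TZVP//B3LYP-D3(BJ)/def2-SVP in the gas phase. And how high is the pass between the two minima? The computed path has a barrier in electronic energy above the minimum at the reactant end of the path at ωB97M-V/def2-TZVP//B3LYP-D3(BJ)/def2-SVP in the gas phase that comes to 84.8 kcal/mol. Against that figure, the blind forecast of 60.0 kcal/mol for the barrier in electronic energy above the minimum at the reactant end of the path at ωB97M-V/def2-TZVP//B3LYP-D3(BJ)/def2-SVP in the gas phase was 24.8 kcal/mol too low.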